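The bonds to settle in `[CH:1]#[N+:5][CH2-:8].COc1cccc([C:3]#[C:4]C)c1>>COc1cccc([C:3]2=[C:4](C)[CH2:8][N:5]=[CH:1]2)c1` are C1-C3 and C8-C4, both new, and no bond breaks outright. As drawn, from left to right, this step is a 1,3-dipolar cycloaddition of a nitrile ylide to an alkyne. The ylide `[CH:1]#[N+:5][CH2-:8]` is a chain of three heavy atoms: C1 carries one hydrogen and a triple bond to N5, N5 carries the formal positive charge, and C8 is a methylene end with the formal negative charge. The alkyne `C[C:4]#[C:3]c1cccc(OC)c1` has its triple bond between C3 and C4. C3 bears a phenyl ring with a methoxy group meta to the alkyne, and C4 bears a methyl group. The product `COc1cccc([C:3]2=[C:4](C)[CH2:8][N:5]=[CH:1]2)c1` has a new five-membered ring made of C1, C3, C4, C8 and N5, and the formal charges are gone. In that ring C3-C4 is a double bond and the carbon-nitrogen triple bond of the ylide has become a double bond. C1 bears its hydrogen and now links to C3, C3 bears the aryl group, C4 bears the methyl group and C8, a ring methylene, now links to C4. Barriers from the separated molecules, in electronic energy, in the gas phase, on geometries optimised at B3LYP-D3(BJ)/def2-SVP. This step's barrier reads 16.3 kcal/mol at B3LYP/def2-SVP and 10.0 kcal/mol at B3LYP-D3(BJ)/def2-SVP, a move by -6.3 kcal/mol. In its class, 143 steps computed alike, the same change comes to -6.3 kcal/mol in the median and to between -9.1 kcal/mol and -5.2 kcal/mol in eight of ten: this step lies inside that span. What carries over to a next step computed alike is the barrier at B3LYP/def2-SVP plus the class's median, with an allowance of 2.8 kcal/mol, as an estimate of the barrier at B3LYP-D3(BJ)/def2-SVP: eight of ten or more of the counted steps lay inside. This step's own barriers, 16.3 kcal/mol at B3LYP/def2-SVP and 10.0 kcal/mol at B3LYP-D3(BJ)/def2-SVP, differ by 6.3 kcal/mol; adding the median gives 10.0 kcal/mol and leaves 0.0 kcal/mol: within the allowance. This step is one of the 143 steps counted.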